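The forecaster could see the structures and the bonds that change. It could read no energy, no length and no bond order. So I start where it started, with the drawing. Here it is: `O=[C:1]1[CH:5]=[C:2](Cl)[C@H:8]1C1OCCO1>>O=[C:1]=[CH:5]/[C:2](Cl)=[CH:8]/C1OCCO1`.

I read the left side. It holds a four-membered ring. Its atoms are C1, C5, C2 and C8. C1 carries the carbonyl oxygen. C5 and C2 share the ring double bond. C2 carries the chlorine. C8 carries one hydrogen and a five-membered ring with two oxygens. Now the right side. The four-membered ring is gone, and an open chain stands in its place. The chain runs from C1 through C5 and C2 to C8. I go through the bonds one at a time. C1-C8 breaks. C1-C5 rises to a double bond. C2-C8 rises to a double bond. C5-C2 drops to a single bond. The chlorine stays on C2. The five-membered ring stays whole. I commit to this reading before I touch any number.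

The step drawn here, read from left to right, is an electrocyclic ring opening of a cyclobutenone to a vinylketene.

Next I follow the forecaster's reasoning. It reasoned that C1-C8 would have to stretch considerably before the new double bonds were well formed. The forecaster guessed a value for that stretched distance at the transition state. It expected the ring to be still recognizable there. It expected the ketene end to be only partly formed. It concluded that the transition state would stand in the middle of the path. The forecaster then reasoned that the oxygens on the carbon attached to C8 should spread the electron density that would gather at C8. It judged that this help would be mild. It expected the barrier to sit toward the lower side of the range it had in mind.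

Now the calculation, one item at a time. I want the saddle point secured before anything else. The calculation finds a single imaginary frequency of 514i cm-1, and the path runs in one stage.

I go to the breaking bond. The optimised structures have C1-C8 at 1.58 Å at the reactant end of the path and C1-C8 at 2.14 Å at the transition state. The forecast of 2.12 Å for C1-C8 was 0.02 Å too short, which counts as a hit.

I need a yardstick for the bonds. By bond order is meant the Wiberg bond order in the IAO basis, by charge the IAO charge, at B3LYP-D3(BJ)/def2-SVP. I start with the bond that goes. The breaking bond shows a C1-C8 bond order of 0.39 at the transition state, and C1-C8 has made 59% of its change in bond order. Three bonds remain on my list. They come in with a C1-C5 bond order of 1.35, a C2-C8 bond order of 1.32 and a C5-C2 bond order of 1.37. The blind forecast that the transition state would be central holds: the transition state is central.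

One question remains, the energy. I take the two ends of the path, then the climb. Energies are given in free energy (low modes after Grimme, 1 atm) at ωB97M-V/def2-TZVP//B3LYP-D3(BJ)/def2-SVP in the gas phase, unless something else is named, and a barrier is counted from the minimum at the reactant end of the path. The balance of the step is a reaction energy in free energy (low modes after Grimme, 1 atm) between the minima at the two ends of the path at ωB97M-V/def2-TZVP//B3LYP-D3(BJ)/def2-SVP in the gas phase that comes to -0.1 kcal/mol. The path carries a 25.1 kcal/mol barrier in free energy (low modes after Grimme, 1 atm) above the minimum at the reactant end of the path at ωB97M-V/def2-TZVP//B3LYP-D3(BJ)/def2-SVP in the gas phase. The blind forecast of 26.0 kcal/mol for the barrier in free energy (low modes after Grimme, 1 atm) above the minimum at the reactant end of the path at ωB97M-V/def2-TZVP//B3LYP-D3(BJ)/def2-SVP in the gas phase was 0.9 kcal/mol too high, which counts as a hit.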